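`COc1ccc(-[c:9]2[n:4][n:2][cH:5][n:11][n:6]2)cc1.CO[C:1]#[CH:10]>>COc1ccc([C@@:9]23[N:4]=[N:2][C@@H:5]([N:11]=[N:6]2)[CH:10]=[C:1]3OC)cc1`

`Br[c:9]1[n:4][n:2][cH:5][n:11][n:6]1.CO[C:1]#[CH:10]>>CO[C:1]1=[CH:10][C@@H:5]2[N:2]=[N:4][C@@:9]1(Br)[N:6]=[N:11]2`

As drawn, from left to right, either reaction is a Diels-Alder reaction of an azine with an alkyne.

In both the 4-methoxyphenyl member and the bromo member, the alkyne is the same molecule: the triple bond C1-C10 carries a methoxy group on C1 and a hydrogen on C10. The azine has the same ring in both members, six-membered and made of two carbon and four nitrogen atoms in the sequence C9, N4, N2, C5, N11, N6. C5 carries a hydrogen, and two nitrogen atoms separate it from C9 along either path around the ring. Two bonds form, C9-C1 and C5-C10, and no bond breaks as drawn. C9-N4, C9-N6, N2-C5 and N11-C5 each drop to a single bond. N4-N2 and N6-N11 each rise to a double bond, and C1-C10 is a double bond in the product. The one group that is changed sits on C9, an atom that gains a bond. In the 4-methoxyphenyl member, C9 carries a benzene ring with a methoxy group at the position opposite its point of attachment; in the bromo member, C9 carries a bromine atom. Each product is a bicyclic compound with C9 and C5 as bridgeheads, joined by three two-atom bridges: N4-N2, N6-N11 and C1-C10. The changed group stays on bridgehead C9, and the methoxy group stays on C1.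

No structure is optimised anew in the solvent model: the geometries are the gas-phase ones; a gap is called only where it is larger than 1.0 kcal/mol; all barriers here are electronic energies from one level, B3LYP-D3(BJ)/def2-SVP; both members' barriers are counted from the separated molecules.

The barriers in the gas phase are 11.6 kcal/mol for the 4-methoxyphenyl member and 9.7 kcal/mol for the bromo member; the gap is 1.9 kcal/mol, and the lower barrier is the bromo member's.

In a conductor-like polarizable continuum model of acetonitrile, the 4-methoxyphenyl member has a barrier of 10.4 kcal/mol and the bromo member one of 9.0 kcal/mol; the bromo member's is the lower by 1.4 kcal/mol.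

The 4-methoxyphenyl member's barrier moves by -1.2 kcal/mol from the gas phase to the conductor-like model of acetonitrile, the bromo member's by -0.7 kcal/mol; taken as the bromo member's barrier less the 4-methoxyphenyl member's, the gap is -1.9 kcal/mol in the gas phase and -1.4 kcal/mol in the conductor-like model of acetonitrile, a move of 0.5 kcal/mol.

Over 100 counted pairs, made of 84 reactions of this class, the sizes of the moves have these medians: 0.3 kcal/mol for a barrier, 0.4 kcal/mol for a gap; for eight of ten gaps the move is 0.9 kcal/mol or less; where the gap is called in the gas phase, in 46 pairs, the order holds in the conductor-like model of acetonitrile in 33, turns in 1 and is too close to call in 12; this pair is among those counted.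

As for a further pair of this class, the gap in the conductor-like model of acetonitrile is estimated as the gap in the gas phase, plus or minus 0.9 kcal/mol in eight cases of ten; a barrier by itself moves by 0.3 kcal/mol in the median, no further than a gap (0.4 kcal/mol); these numbers are on the change of medium alone, not on how true the continuum model is.

This pair's gap moves by 0.5 kcal/mol, within the allowance of 0.9 kcal/mol; the pair's order holds: the bromo member has the lower barrier in the gas phase and in the conductor-like model of acetonitrile.

How often such an estimate holds was counted on some computed cases of the class; for further cases it may hold less often.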